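`CN1[CH2:1][CH:3]=[C:9](C(F)(F)F)[CH2:4]1>>Cn1[cH:1][cH:3][c:9](C(F)(F)F)[cH:4]1.[H][H]`

`CN1[CH2:1][CH:3]=[CH:9][CH2:4]1>>Cn1[cH:1][cH:3][cH:9][cH:4]1.[H][H]`

The two reactions shown share their class: either one, taken from left to right as drawn, is a loss of dihydrogen from a five-membered ring (a 1,4-elimination across the ring).

The single change between the two structures is the group on C9: a trifluoromethyl group in the trifluoromethyl member, a hydrogen atom in the hydrogen member. The left-hand side of each reaction holds one molecule, a five-membered ring made up of the nitrogen, C1, C3, C9 and C4, with a methyl group on the nitrogen and a double bond between C3 and C9. C1 and C4 are the two ring carbons bonded to the nitrogen, and each is a methylene carbon. The right-hand side holds two molecules: a pyrrole ring and dihydrogen. H1-H4 is a new bond, joining H1, drawn on C1 on the left, to H4, drawn on C4. H1-C1 breaks, and C4-H4 breaks. Within the ring, C1-C3 rises to a double bond, C9-C4 rises to a double bond, and C3-C9 drops to a single bond. The varied group stands on C9 on both sides. C9 is an end of C3-C9 and of C9-C4, so the group sits on an atom whose ring bonds change. C9 is bonded to C4, an end of C4-H4, and C1, an end of H1-C1, lies two bonds off through C3.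

Both reaction energies are defined alike: the difference between the separate, relaxed molecules of the two sides, with the left-hand side subtracted; what is compared throughout is the reaction energy at B3LYP-D3(BJ)/def2-SVP in the gas phase; two reaction energies within 1.0 kcal/mol of each other are too close to call; otherwise the more negative one is named as the lower; neither kind of energy has structures of its own: structures and harmonic frequencies are those of B3LYP-D3(BJ)/def2-SVP; the conditions behind a free energy are an ideal gas at 1 atm for each molecule, and 298.15 K; both reactions split one molecule into two; the entropy gained with the new free motion enters only the free energy, with a minus sign. The trifluoromethyl member's reaction energy in electronic energy amounts to 3.1 kcal/mol, the hydrogen member's to 3.6 kcal/mol: a difference of 0.5 kcal/mol, too close to call. In free energy the trifluoromethyl member shows a reaction energy of -12.4 kcal/mol, the hydrogen member one of -11.2 kcal/mol: a difference of 1.2 kcal/mol, and the trifluoromethyl member lies lower. The hydrogen member's reaction energy less the trifluoromethyl member's equals the energy of an exchange on paper, in which the hydrogen member's reaction runs forwards and the trifluoromethyl member's backwards. Between electronic energy and free energy the shifts in reaction energy are -15.5 kcal/mol for the trifluoromethyl member, -14.8 kcal/mol for the hydrogen member; the difference reads +0.5 kcal/mol in electronic energy and +1.2 kcal/mol in free energy and so changes by 0.7 kcal/mol. For this class the count runs over 213 pairs, which draw on 178 reactions: signs aside, the median is 14.7 kcal/mol for a reaction energy's shift and 0.2 kcal/mol for a difference's change, and 0.4 kcal/mol bounds the change in eight pairs out of ten; a lower member can be named in electronic energy in 88 pairs: in free energy the same member is lower in 74, the other in none, and the call is too close in 14; the pairs counted for the class include this pair. If a further pair from the class is to be judged, take the difference in free energy to be its value in electronic energy: within 0.4 kcal/mol of that value eight times out of ten; of the 88 ranked pairs the ranking survives in 74; a difference changes by 0.2 kcal/mol in the median, a reaction energy on its own shifts by 14.7 kcal/mol: at least twice as much; whether the harmonic treatment is right in itself, these counts do not say. In this pair the difference changes by 0.7 kcal/mol, outside the rule's 0.4 kcal/mol; in electronic energy no lower member can be named, while in free energy the trifluoromethyl member lies lower.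

How often such an estimate holds was counted on some computed cases of the class; for further cases it may hold less often.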